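What happens to the atoms in this adduct, and how high is its barrier? Start with the drawing: `C1COC([N+:2]([BH3-:8])=[CH2:4])O1>>C1COC([N:2]([BH2:8])[CH3:4])O1`. N2 carries the boron B8, which holds three hydrogens, H8 among them. N2 is also double-bonded to the methylene carbon C4 and bonded to the ring carbon between the two oxygens of a five-membered ring. N2 bears a formal positive charge, and B8 a formal negative charge. As drawn, from left to right, this step is a hydride shift from boron to carbon in the Lewis adduct of a borane and an imine. The step starts from the Lewis adduct of the borane and the imine, and the B-N bond stays; the saddle point and the path are computed here for that adduct alone, in the gas phase. The hydrogen H8 passes from B8 to C4: the B8-H8 bond breaks and the H8-C4 bond forms. C4-N2 drops to a single bond. In the product, C4 is a methyl group on N2, B8 bears two hydrogens, and both formal charges are gone. Harmonic frequencies, geometries and energies all come from B3LYP-D3(BJ)/def2-SVP, gas phase; both barriers are heights above the reactant at its lowest located minimum; throughout this class one molecule passes through the saddle point. At absolute zero the vibrations still hold energy, the zero-point energy; its change up to the saddle point corrects the electronic barrier. This step's barrier is 27.0 kcal/mol in electronic energy and 25.6 kcal/mol with zero-point energy: a correction of -1.4 kcal/mol. -1.4 kcal/mol is the median correction over 108 of the class's steps, and -1.7 kcal/mol to -0.9 kcal/mol holds four in five of them; the step told here lies inside that range. The class's lesson for a further step: electronic barrier less 1.4 kcal/mol for the barrier with zero-point energy; a margin of 0.5 kcal/mol covered at least four in five counted steps. For this step the median correction gives 25.6 kcal/mol, the computed barrier 25.6 kcal/mol: a gap of 0.0 kcal/mol, inside the margin.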